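`CS[C:1](=[S:9])[O:2][C@@H:8](C)[CH2:6]C#N`

Start with the drawing, and tell me what you see around the reacting atoms. C1 carries a methylthio group, a double-bonded sulfur S9 and the oxygen O2. O2 leads on to C8, which bears a methyl group. Next to C8 sits C6, with a cyano group and the hydrogen H6.

Here is the step as drawn: `CS[C:1](=[S:9])[O:2][C@@H:8](C)[CH2:6]C#N>>CS[C:1]([SH:9])=[O:2].C/[CH:8]=[CH:6]\C#N`. The step drawn here, read from left to right, is a Chugaev elimination.

What changes? H6-S9 forms, H6-C6 breaks and C8-O2 breaks. C6-C8 rises to a double bond, O2-C1 rises to a double bond, and C1-S9 drops to a single bond. At the transition state the reacting atoms form a ring of six atoms.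

What barrier would you expect from the structures alone? The forecaster pictured electrons moving around that ring with no charge separation. It reasoned that the barrier came mostly from the cyclic arrangement and the partial breaking of the carbon-oxygen bond. The cyano group should make H6 acidic and should conjugate with the developing double bond. The methyl group on C8 should give some extra stabilisation to partial positive character there. The forecaster concluded that the barrier would sit below that of an unsubstituted case.

And the energy balance? The forecaster reasoned that the new carbonyl and the conjugated alkene would help. It reasoned that the weak sulfur-hydrogen bond and the cis alkene would cost something. The forecaster concluded that the reaction energy would be positive.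

Now turn to the calculation. What follows is electronic energy at ωB97M-V/def2-TZVP on geometries from B3LYP-D3(BJ)/def2-SVP in the gas phase wherever nothing else is named, with each barrier counted from the reactant at its lowest located minimum. How high is the saddle point? The calculation finds a 42.6 kcal/mol barrier in electronic energy above the reactant at its lowest located minimum at ωB97M-V/def2-TZVP//B3LYP-D3(BJ)/def2-SVP in the gas phase. The blind forecast of 30.0 kcal/mol for the barrier in electronic energy above the reactant at its lowest located minimum at ωB97M-V/def2-TZVP//B3LYP-D3(BJ)/def2-SVP in the gas phase came out 12.6 kcal/mol too low.

What happens when you keep the geometries and change the level? With the saddle point and the minima on both sides kept as optimised at B3LYP-D3(BJ)/def2-SVP, the barrier in electronic energy above the reactant at its lowest located minimum in the gas phase comes to 36.2 kcal/mol at B3LYP-D3(BJ)/def2-SVP, 46.5 kcal/mol at M06-2X/6-31G(d), 37.5 kcal/mol at PBE0-D3(BJ)/def2-TZVP, 42.1 kcal/mol at ωB97X-D/def2-SVP and 42.6 kcal/mol at ωB97M-V/def2-TZVP. How far does each one stand from the level that made the geometries? In electronic energy in the gas phase, the change from B3LYP-D3(BJ)/def2-SVP to PBE0-D3(BJ)/def2-TZVP//B3LYP-D3(BJ)/def2-SVP raises the barrier, counted from the reactant at its lowest located minimum, by 1.3 kcal/mol. Likewise, in electronic energy in the gas phase, the change from B3LYP-D3(BJ)/def2-SVP to ωB97X-D/def2-SVP//B3LYP-D3(BJ)/def2-SVP raises the barrier, counted from the reactant at its lowest located minimum, by 5.9 kcal/mol. And in electronic energy in the gas phase, the change from B3LYP-D3(BJ)/def2-SVP to M06-2X/6-31G(d)//B3LYP-D3(BJ)/def2-SVP raises the barrier, counted from the reactant at its lowest located minimum, by 10.3 kcal/mol.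

Where does the step lead? The path ends on a reaction energy in electronic energy between the minima at the two ends of the path at B3LYP-D3(BJ)/def2-SVP in the gas phase that comes to 4.3 kcal/mol. You also get a reaction energy in electronic energy between the minima at the two ends of the path at ωB97M-V/def2-TZVP//B3LYP-D3(BJ)/def2-SVP in the gas phase that comes to 6.5 kcal/mol. The calculation adds a reaction energy in electronic energy between the separate, relaxed molecules of the two sides at ωB97M-V/def2-TZVP//B3LYP-D3(BJ)/def2-SVP in the gas phase that comes to 12.0 kcal/mol. The blind forecast of 6.0 kcal/mol for the reaction energy in electronic energy between the separate, relaxed molecules of the two sides at ωB97M-V/def2-TZVP//B3LYP-D3(BJ)/def2-SVP in the gas phase came out 6.0 kcal/mol too low.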